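Take the two partners in turn, and look at what sits on the atoms that react. One partner, `[CH:6]#[N+:8][NH-:5]`, is a chain of three heavy atoms with no substituent beyond hydrogen. C6 at one end carries a hydrogen and is drawn with a triple bond to N8. N8 in the middle bears a formal plus charge. N5 at the other end carries a hydrogen and a formal minus charge, and a single bond joins it to N8. The other partner, `C/[CH:9]=[CH:4]/C=O`, is an alkene with its substituents drawn trans. C9 carries the methyl group. C4 carries the aldehyde group, so the carbonyl carbon stands right next to a reacting atom.

What can these two do with each other? The chain has two ends, C6 and N5, and the alkene has two carbons, C9 and C4, so a ring can close across them. Here is the reaction as drawn: `[CH:6]#[N+:8][NH-:5].C/[CH:9]=[CH:4]/C=O>>C[C@H:9]1[CH:6]=[N:8][NH:5][C@@H:4]1C=O`. Which pairing does it show? The carbon end of the chain goes to the carbon with the methyl group, and the nitrogen end goes to the carbon with the aldehyde group. Two bonds form, C6-C9 and N5-C4. C9-C4 drops to a single bond. C6-N8 is a double bond in the product. The formal charges on N8 and N5 are gone.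

What do you have at the end? A five-membered ring, read round as C9, C6, N8, N5 and C4, with the methyl group and the aldehyde group on neighbouring ring carbons. N5 still carries its hydrogen, and both C9 and C4 are stereocentres as drawn.

Now go to the saddle point between the two sides. There the reacting atoms form a ring of five atoms, and the aldehyde's carbonyl group lies s-cis to the reacting double bond of the alkene in this transition state. What does it take to reach it?

Each number in a solvent rests on single points at the gas-phase geometries, in electronic energy at B3LYP-D3(BJ)/def2-SVP, and is set against the gas phase; the barrier is counted from the complex of the two partners; up to 0.5 kcal/mol counts as about the same. The calculation gives this step a barrier of 8.8 kcal/mol in the gas phase. In acetonitrile the conductor-like model lowers the barrier by 1.9 kcal/mol and SMD lowers it by 2.1 kcal/mol. In toluene the conductor-like model lowers the barrier by 1.0 kcal/mol and SMD lowers it by 1.2 kcal/mol. In the conductor-like model the barrier comes out 0.9 kcal/mol lower in acetonitrile than in toluene.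

The charges are IAO charges. The labelled atoms are C6, N8 and N5 of the chain and C9 and C4 of the alkene as drawn: C6-C9 and N5-C4 form, C9-C4 drops to a single bond, and C6-N8 goes from triple to double as drawn. Signs aside, the labelled atoms bear 0.21 e less charge at the transition state than at the reactant end of the path. Of every 100 steps computed alike whose labelled atoms bear over 0.10 e less charge, signs aside, at the transition state, acetonitrile in the conductor-like model lowers the barrier in 31, leaves it about the same in 36 and raises it in 33: this step is one of the 31 with the lower barrier; in SMD acetonitrile lowers this step's barrier.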